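Two bonds have to form in `C=C[N:7]=[N+:8]=[N-:9].Clc1ccc([C:5]#[CH:3])cc1>>C=C[n:7]1[n:8][n:9][cH:3][c:5]1-c1ccc(Cl)cc1`: N7-C5 and N9-C3, and none is drawn as breaking. As drawn, from left to right, this step is a 1,3-dipolar cycloaddition of an azide to an alkyne. N7 is the azide nitrogen that carries the vinyl group, N9 is the terminal nitrogen of the chain, and N8 stands between them. C5 is the alkyne carbon that carries the chlorophenyl ring, and C3 is the alkyne carbon that carries hydrogen. Each end of the azide chain meets one end of the triple bond: N7 goes to C5 and N9 goes to C3. The product `C=C[n:7]1[n:8][n:9][cH:3][c:5]1-c1ccc(Cl)cc1` holds a five-membered ring of three nitrogens and two carbons. C5-C3, a triple bond in `C#Cc1ccc(Cl)cc1`, stands in that ring, and so does N8-N9.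

The saddle point of this step and the minima on both sides were optimised at B3LYP-D3(BJ)/def2-SVP; every other level named here is a single point on those structures. How high is the barrier at the level of the geometry? And what do the other levels give on the same structures, for the barrier and for the reaction energy?

Barriers are counted from the separated molecules; unless something else is named they are given in electronic energy, in the gas phase, at B3LYP-D3(BJ)/def2-SVP. The calculation assigns the step a 13.5 kcal/mol barrier above the separated molecules, in electronic energy at B3LYP-D3(BJ)/def2-SVP in the gas phase. For the overall change it yields a reaction energy of -70.0 kcal/mol between the separate, relaxed molecules of the two sides, in electronic energy at B3LYP-D3(BJ)/def2-SVP in the gas phase.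

A second basis set comes next. The single point on the saddle point produces a 12.1 kcal/mol barrier above the separated molecules, in electronic energy at B3LYP-D3(BJ)/6-31G(d)//B3LYP-D3(BJ)/def2-SVP in the gas phase. The single points on the minima complete the step with a reaction energy of -72.3 kcal/mol between the separate, relaxed molecules of the two sides, in electronic energy at B3LYP-D3(BJ)/6-31G(d)//B3LYP-D3(BJ)/def2-SVP in the gas phase. With B3LYP-D3(BJ)/def2-SVP as the reference, B3LYP-D3(BJ)/6-31G(d)//B3LYP-D3(BJ)/def2-SVP gives a barrier, counted from the separated molecules, that is 1.4 kcal/mol lower, in electronic energy in the gas phase.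

The last level has a different functional and a different basis set. Its single point on the saddle point produces a 19.5 kcal/mol barrier above the separated molecules, in electronic energy at ωB97X-D/6-311+G(d,p)//B3LYP-D3(BJ)/def2-SVP in the gas phase. Its single points on the minima give a reaction energy of -71.7 kcal/mol between the separate, relaxed molecules of the two sides, in electronic energy at ωB97X-D/6-311+G(d,p)//B3LYP-D3(BJ)/def2-SVP in the gas phase. With B3LYP-D3(BJ)/def2-SVP as the reference, ωB97X-D/6-311+G(d,p)//B3LYP-D3(BJ)/def2-SVP gives a barrier, counted from the separated molecules, that is 6.0 kcal/mol higher, in electronic energy in the gas phase.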